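What barrier does this step have in two kinds of calculation on the same geometries, and what does that tell me about a next step like it?

Start with the groups around the reacting atoms, as drawn in `CS[C:6](=[S:9])[O:8][C@@H:5](C=O)[CH3:4]>>CS[C:6]([SH:9])=[O:8].O=C[CH:5]=[CH2:4]`. As drawn, from left to right, this step is a Chugaev elimination.

Take the reactant `CS[C:6](=[S:9])[O:8][C@H:5]([CH3:4])C=O` piece by piece. Its carbon C6 carries a methylthio group, a double bond to the sulfur S9 and a single bond to the oxygen O8. That oxygen links C6 to C5, a stereocentre that bears one hydrogen, a formyl group and the methyl carbon C4. H4 is one of the three hydrogens on C4. No atom in the drawing has a formal charge, and the reactant is one neutral molecule.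

Now look at the bonds that have to change. Two bonds break, H4-C4 and C5-O8, and one forms, H4-S9. The hydrogen H4 passes from C4 to S9, and the reactant comes apart into two molecules. At the saddle point the reacting atoms H4, C4, C5, O8, C6 and S9 form a ring of six atoms. The formyl group and the methylthio group stand outside that ring, and their own bonds stay as drawn.

In `CS[C:6](=[O:8])[SH:9]`, O8-C6 rises to a double bond and C6-S9 drops to a single bond, and S9 now bears the former H4. In `[CH2:4]=[CH:5]C=O`, C4-C5 rises to a double bond. C4 is now a methylene end with two hydrogens, and the stereocentre at C5 is gone, with the formyl group still in place on that carbon.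

On geometries from B3LYP-D3(BJ)/def2-SVP throughout: electronic energies in the gas phase, with barriers from the reactant at its lowest located minimum. 37.7 kcal/mol at B3LYP-D3(BJ)/def2-SVP, 36.2 kcal/mol at B3LYP-D3(BJ)/def2-TZVP: this step's barrier moves by -1.5 kcal/mol between the two. Of its class 105 steps are computed alike: for them that move has a median of -1.6 kcal/mol, and eight of ten lie between -2.3 kcal/mol and -1.0 kcal/mol: this step lies inside that span. A next step of this class computed alike: its barrier at B3LYP-D3(BJ)/def2-SVP plus the class's median, give or take 0.7 kcal/mol, is what to expect at B3LYP-D3(BJ)/def2-TZVP: it held in eight of ten or more of these steps. On this step itself 37.7 kcal/mol with the median added gives 36.1 kcal/mol, 0.1 kcal/mol from the 36.2 kcal/mol at B3LYP-D3(BJ)/def2-TZVP: within that allowance; taken as it is, the barrier at B3LYP-D3(BJ)/def2-SVP misses that at B3LYP-D3(BJ)/def2-TZVP by 1.5 kcal/mol; this step is one of the 105 steps counted. On the same geometries the more reliable ωB97M-V/def2-TZVP gives this step a barrier of 44.8 kcal/mol.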